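`COC(=O)[C:2](S(C)(=O)=O)=[N+:8]=[N-:1].Cl[C:9]#[CH:3]`

This case joins two molecules into one ring, and the discussion keeps to what the structures and the calculation can show. In the diazo compound, C2 carries a methyl ester group and a methylsulfonyl group. C2 is doubly bonded to N8, which bears the formal positive charge, and N8 is doubly bonded to the terminal N1, which bears the formal negative charge. In the alkyne, the triple bond joins C9, which carries a chlorine atom, to C3, which carries a hydrogen atom. The reaction as drawn is `COC(=O)[C:2](S(C)(=O)=O)=[N+:8]=[N-:1].Cl[C:9]#[CH:3]>>COC(=O)[C@:2]1(S(C)(=O)=O)[N:8]=[N:1][C:9](Cl)=[CH:3]1`. As drawn, from left to right, this step is a 1,3-dipolar cycloaddition of a diazo compound to an alkyne.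

The drawing fixes which atom meets which. C2-C3 forms between the diazo carbon and the hydrogen-bearing alkyne carbon, and N1-C9 forms between the terminal nitrogen and the chlorine-bearing alkyne carbon. Read off the structures, C2-N8 drops to a single bond, and C3-C9, a triple bond in the alkyne, stands as a double bond in the drawn product. That product holds a five-membered ring. C2 keeps both of its groups, C9 keeps its chlorine atom, C3 keeps its hydrogen atom, and the formal charges of the diazo unit are gone. What the drawing leaves open is the energy and the geometry along the way.

For the discussion below, what follows is electronic energy at B3LYP-D3(BJ)/def2-SVP in the gas phase, with each barrier counted from the complex of the two partners, wherever nothing else is named. By bond order is meant the Wiberg bond order in the IAO basis.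

The atoms to watch are C2 and C3 on one side and N1 and C9 on the other. 25% into the stretch of the path in which the bonds change, the electronic energy at B3LYP-D3(BJ)/def2-SVP in the gas phase stands at 22.8 kcal/mol above the complex of the two partners; C2-C3 is 2.29 Å long (bond order 0.23), N1-C9 is 2.35 Å long (0.19).

Where does the transition state lie? The transition state is reached at 32% of the stretch of the path in which the bonds change. And how does it rank by the bond orders of the forming bonds? Early or late is judged here by the bond orders: on average the two forming bonds have come 27% of their way at the transition state (early under 40%, late over 60%), which makes it early; the place on the way, in per cent of the stretch, is a second measure. Along the path the bonds change in one stage.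

How high is the transition state above the complex? The calculation finds a 23.5 kcal/mol barrier in electronic energy above the complex of the two partners at B3LYP-D3(BJ)/def2-SVP in the gas phase. Beside that barrier stands a 27.0 kcal/mol barrier in electronic energy above the complex of the two partners at ωB97M-V/def2-TZVP//B3LYP-D3(BJ)/def2-SVP in the gas phase.

What do C2-C3 and N1-C9 look like at the close of the stretch? 100% into the stretch of the path in which the bonds change, the electronic energy at B3LYP-D3(BJ)/def2-SVP in the gas phase stands at 33.7 kcal/mol below the complex of the two partners; C2-C3 is 1.54 Å long (bond order 1.01), N1-C9 is 1.51 Å long (1.01). From the point at 100% of that stretch the energy has 9.9 kcal/mol yet to fall to the minimum at the product end of the path. The calculation gives a reaction energy that comes to -43.6 kcal/mol in electronic energy between the minima at the two ends of the path at B3LYP-D3(BJ)/def2-SVP in the gas phase.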